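`CCC[C:4]#[N+:7][S-:6].CN(C)C(=O)[C:2]#[N:3]`

Start with the bonds, everyone: you have to make C4-N3 and you have to make S6-C2, and the reaction as drawn is `CCC[C:4]#[N+:7][S-:6].CN(C)C(=O)[C:2]#[N:3]>>CCC[c:4]1[n:7][s:6][c:2](C(=O)N(C)C)[n:3]1`. Read the left side with me. One partner carries a propyl group on C4, C4 is joined by a triple bond to N7, and N7 is joined to S6. N7 bears a formal positive charge and S6 a formal negative charge. The other partner has the dimethylamide group on C2, and C2 is joined by a triple bond to N3.

Now the right side: the product is drawn as a five-membered ring, and the propyl group and the dimethylamide group stay on its two carbons. Walk round that ring and you meet C4, N7, S6, C2 and N3, and then C4 again. Count where those atoms come from: C4, N7 and S6 belong to one partner, C2 and N3 to the other. The new ring joins C4 to N3 at one seam and S6 to C2 at the other. So C4-N7 and N3-C2, triple bonds on the left, stand as ring bonds on the right. As drawn, from left to right, this step is a 1,3-dipolar cycloaddition of a nitrile sulfide to a cyano group.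

Two conventions for what comes next. What follows is electronic energy at B3LYP-D3(BJ)/def2-SVP in the gas phase, with each barrier counted from the complex of the two partners, wherever nothing else is named. Bond orders are Wiberg bond orders in the IAO basis.

Now keep your eye on C4-N3 and S6-C2, the two bonds we came to make. At 25% of the stretch of the path in which the bonds change, the electronic energy at B3LYP-D3(BJ)/def2-SVP in the gas phase is 12.6 kcal/mol above the complex of the two partners, with C4-N3 at 2.17 Å (bond order 0.20), S6-C2 at 2.68 Å (0.19).

Where, then, does the transition state lie? The transition state comes at 34% of the stretch of the path in which the bonds change. And how high does the path stand at that saddle point? The calculation gives a barrier of 13.4 kcal/mol at B3LYP-D3(BJ)/def2-SVP in the gas phase, in electronic energy, above the complex of the two partners. Beside it stands a barrier of 15.1 kcal/mol at ωB97M-V/def2-TZVP//B3LYP-D3(BJ)/def2-SVP in the gas phase, in electronic energy, above the complex of the two partners. How far have the two forming bonds come at that saddle point? The two forming bonds have made 24% of their change in bond order at the transition state, on average: by that measure (under 40% early, over 60% late) it is early; where it lies on the way, in per cent of the stretch, is another measure. The path runs in one stage.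

Now go on along the path from the saddle point, and return to C4 and N3, then to S6 and C2. Where do C4-N3 and S6-C2 stand towards the close of the stretch? At 98% of the stretch of the path in which the bonds change, the electronic energy at B3LYP-D3(BJ)/def2-SVP in the gas phase is 31.8 kcal/mol below the complex of the two partners, with C4-N3 at 1.40 Å (bond order 1.18), S6-C2 at 1.85 Å (1.07). The path goes on beyond the point at 98% of that stretch: the energy there is still 10.1 kcal/mol above the minimum at the product end of the path. As drawn, the step carries a reaction energy of -41.9 kcal/mol at B3LYP-D3(BJ)/def2-SVP in the gas phase, in electronic energy, between the minima at the two ends of the path.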